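Notes to self, structures before anything else: `CC(C)[C:4](=[CH2:6])[CH-:7][N+:2]#[C:9]C>>CC(C)[C:4]1=[CH:7][N:2]=[C:9](C)[CH2:6]1`. C4 carries the isopropyl group and is double-bonded to C6, a plain methylene end. C4 is also bonded to C7, a carbon with one hydrogen and the formal minus charge. C7 is bonded to N2, which has the formal plus charge and a triple bond to C9, and C9 carries a methyl group. So the chain runs C6, C4, C7, N2, C9, with a methylene at one end and a methyl-bearing carbon at the other.

As drawn, from left to right, this step is a 1,5-electrocyclisation of a C-vinyl nitrile ylide.

What has to change as drawn: one bond forms, C9-C6, and that closes the chain. The product is a five-membered ring with one nitrogen in it. C4-C6 drops to a single bond, C7-C4 rises to a double bond and C9-N2 drops to a double bond. The formal charges on C7 and N2 are gone in the product.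

Open points for me: what does the saddle point look like around C9 and C6, does charge pass between them, how high is the climb, and where does the step end?

Start with the geometry. The optimised saddle point has C9-C6 at 2.45 Å at the transition state, against C9-C6 at 1.51 Å at the product end of the path.

How much bonding is there at that distance? For this part, the charges are IAO charges and the bond orders are of Wiberg's kind, in the IAO basis, at B3LYP-D3(BJ)/def2-SVP. The new bond stands at a bond order of 0.31 for C9-C6 at the transition state, and C9-C6 has made 25% of its change in bond order.

What about the rest of the chain at the same point? On the carbon side, the structure has a bond order of 1.31 for C7-C4 beside a bond order of 1.55 for C4-C6. Around the nitrogen, it has a bond order of 1.93 for C9-N2 and a bond order of 1.39 for C7-N2.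

Now the charges on the two closing atoms. The calculation has C9 with a charge of -0.03 e at the reactant end of the path and C9 with a charge of 0.05 e at the transition state. At the methylene end, it has C6 with a charge of -0.34 e at the reactant end of the path and C6 with a charge of -0.35 e at the transition state.

Where does the saddle point lie between reactant and product? This is an early transition state. Does the path pause anywhere on the way? The path runs in one stage.

Next, the height. For the energies, what follows is free energy (harmonic, 1 atm) at ωB97M-V/def2-TZVP on geometries from B3LYP-D3(BJ)/def2-SVP in the gas phase wherever nothing else is named, with each barrier counted from the minimum at the reactant end of the path. In the calculation, with the saddle point and the minima on both sides kept as optimised at B3LYP-D3(BJ)/def2-SVP, the barrier in free energy (harmonic, 1 atm) above the minimum at the reactant end of the path in the gas phase comes to 12.5 kcal/mol at B3LYP-D3(BJ)/def2-SVP, 12.4 kcal/mol at B3LYP/6-31G(d), 12.4 kcal/mol at M06-2X/6-311+G(d,p), 11.9 kcal/mol at ωB97X-D/def2-TZVP and 10.2 kcal/mol at ωB97M-V/def2-TZVP.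

Does a polar continuum change the height? Going from the gas phase to the SMD (solvation model based on density) continuum model of acetonitrile at B3LYP-D3(BJ)/def2-SVP, in electronic energy, moves the barrier, counted from the reactant at its lowest located minimum, by 0.6 kcal/mol, which counts as about the same.

And where does the step end? The calculation closes the ring with a reaction energy in free energy (harmonic, 1 atm) between the minima at the two ends of the path at ωB97M-V/def2-TZVP//B3LYP-D3(BJ)/def2-SVP in the gas phase that comes to -48.1 kcal/mol.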